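`Fc1cc(F)cc([C@H]2COc3ccccc3[C:5]2=[O:8])c1.[FeH2:3]<-1<-2(<-[C-]#[O+])<-[P](CC[NH:1]2CC[P:7]1(C)C)(C)C`

The organic partner is a chromanone, a benzene ring fused to a six-membered ring that holds an ether oxygen, with a difluorophenyl group on the carbon next to the carbonyl carbon C5; it meets an iron dihydride pincer complex at the carbonyl group C5-O8: `Fc1cc(F)cc([C@H]2COc3ccccc3[C:5]2=[O:8])c1.[FeH2:3]<-1<-2(<-[C-]#[O+])<-[P](CC[NH:1]2CC[P:7]1(C)C)(C)C>>[FeH+:3]<-1<-2(<-[NH:1](CC[P]1(C)C)CC[P:7]2(C)C)<-[C-]#[O+].Fc1cc(F)cc([C@H]2COc3ccccc3[C@H:5]2[O-:8])c1`. The two drawn molecules form a single complex at the start. The ligands on Fe3 at the start include carbon monoxide and an amine pincer with two dimethylphosphino arms. Fe3 also carries the hydrides H3a and H3b, and H1 sits on N1. What happens here is the shift of a hydride from a pincer complex of iron to a carbonyl group, as far as the ion pair. In the drawing C5-H3b forms while Fe3-H3b breaks. Behind the energies and coordinates stands a neural network potential named OrbMol v2. The complex was taken as a singlet at all three points.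

The forecaster had the drawing, the kind of step, the method and a note on the starting form, and no number. The forecaster judged that H3a and H3b probably sat opposite each other on iron, each weakening the other's hold, which left H3b loose and strongly hydridic. It reasoned that the phosphine arms and the amine kept the metal rich in electrons, even with carbon monoxide drawing some away. It expected H1 to hold O8 by a hydrogen bond, pre-organising the ketone and easing the charge building on oxygen, while the aryl ring on C5 made the ketone less electrophilic through a conjugation that reduction gave up, and the difluorophenyl group stayed a minor influence. From these points it judged the barrier low for a hydride shift outside the metal's coordination sphere. It reasoned that separating charge in the gas phase was costly, but that the alkoxide held by H1, the attraction to the cationic iron and the remaining hydride kept the ion pair tight, leaving the end only slightly uphill. It expected an early to middling saddle point, close in energy to the ion pair, with the distance from C5 to H3b still long and Fe3-H3b already stretched.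

The calculation placed the moving hydrogen between carbon and metal. C5-H3b is 1.61 Å in the transition structure, and Fe3-H3b is 1.66 Å at the transition state. At the transition state O8···H1 reads 1.74 Å, and N1-H1 is 1.03 Å in the transition state. O8-C5 is 1.25 Å in the transition state, and Fe3-H3a comes to 1.53 Å at the saddle. At the saddle point Fe3-N1 comes to 2.06 Å, and at the transition state Fe3-P7 is 2.19 Å. OrbMol v2 approximates ωB97M-V/def2-TZVPD, and a small network taught at that level on like steps corrected its electronic energies. Zero-point energy is not part of the electronic energies, while a hydrogen moves in this step. The scale is gas-phase electronic energy, from the starting minimum. The step carries a 7.2 kcal/mol barrier. The barrier starts from one conformer and arrangement of the partners, and a lower one is not ruled out. Counted from the start, the final form is 3.1 kcal/mol higher. In the drawn product form, C5 carries the former H3b and O8 is an alkoxide oxygen, while Fe3 bears a positive charge and keeps H3a, carbon monoxide and the pincer. The step ends at an ion pair, in which O8 is held by H1 on N1. At the end H3b still bridges to Fe3, a contact that is not drawn. No bond lengths are given for the start and the end, as too few were checked.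

The forecast can now be set beside these results. For the barrier the guess was 10.0 kcal/mol, 2.8 kcal/mol too high. For end minus start the forecast was 4.0 kcal/mol, 0.9 kcal/mol too high. On C5-H3b at the saddle point the forecaster offered 1.62 Å, which is 0.01 Å too long, and the guess for Fe3-H3b at the saddle, 1.68 Å, was 0.02 Å too long.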